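How high a barrier does the substrate face with one methanol molecule as its partner? The reaction as drawn is `c12c(C(=O)NCc3ccc(cc3)CN3CCCC3)csc1nc[nH:2][c:5]2=[O:4].C[OH:7]>>c1c(ccc(c1)CN1CCCC1)CNC(=O)c1c2[c:5]([n:2]cnc2sc1)[OH:4].C[OH:7]`. The drawing shows a proton shift from a nitrogen to the oxygen of the carbonyl group beside it, with methanol carrying the proton.

Take what the drawing demands. On the left, H2 sits on N2 and H7 sits on O7 of the methanol. On the right, the former H7 sits on O4 and the former H2 sits on O7. N2-H2 and H7-O7 break; O4-H7 and H2-O7 form. C5-O4 turns into a single bond, and O4 carries the former H7 as a hydroxyl group. The methanol on the right differs from the one on the left in which hydrogen it bears.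

Now the neighbours. N2 and C5 are directly bonded and belong to one ring. That ring has six atoms, another nitrogen among them, and it shares an edge with a five-membered ring that contains sulfur. The amide group stands on the sulfur ring, on the carbon next to the shared carbon bonded to C5. From the amide nitrogen, a methylene group leads to a benzene ring, and a second methylene group joins that ring to the nitrogen of a pyrrolidine ring. None of these groups has a bond that changes as drawn.

What, then, does the transition state look like? How long are the bonds that form and break there, and which new bond is the shorter, O4-H7 or H2-O7?

The optimised structure shows an O4-H7 separation of 1.40 Å and H2-O7 at 1.12 Å and N2-H2 at 1.43 Å and H7-O7 at 1.08 Å at the saddle. H2-O7 at the transition state, 1.12 Å, is shorter than O4-H7, 1.40 Å. For comparison, the calculation finds N2-H2 of length 1.02 Å at the start of the path and H7-O7 at 0.97 Å in the path's first minimum. The new bonds show O4-H7 measuring 1.00 Å at the path's product end and H2-O7 at 0.97 Å at the end of the path.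

Bonds can also be compared by a second measure: Wiberg bond orders are those of GFN2-xTB. On the substrate side, the calculation finds a bond order of 0.28 for N2-H2 at the saddle and a bond order of 0.23 for O4-H7. Around the methanol oxygen, the same structure has a bond order of 0.57 for H2-O7 and a bond order of 0.60 for H7-O7. The carbonyl group of the substrate shows a bond order of 1.36 for C5-O4.

That brings back the opening question. Barriers are counted from the partners' complex, in gas-phase electronic energy. The source of the coordinates and energies is OrbMol v2, a neural network potential. The potential approximates ωB97M-V with def2-TZVPD. A small network taught on similar steps at the potential's target DFT level corrected each electronic energy. For the substrate and the methanol, the computation returns a barrier that comes to 16.0 kcal/mol. And the balance of the whole step? It comes with a 5.6 kcal/mol reaction energy, from the first minimum to the last, with the products together as one complex. The start is one located arrangement of the partners, in one conformer, which need not be the lowest. Electronic energies contain no zero-point energy, while a hydrogen moves in this step. A hydrogen bond that is not drawn joins a hydrogen on nitrogen that stays on its atom to O4 at all three points.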